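`CC(C)[C:2]1([C:9](=O)[N:7]=[N+:6]=[N-:8])CC1`

Notes to self, one step only. C2 is a member of a three-membered ring, and it also carries an isopropyl group and the carbonyl carbon C9. C9 holds the oxygen and the azide chain, which runs from N7 through N6 to the terminal N8. The whole change, with labels on the atoms that matter: `CC(C)[C:2]1([C:9](=O)[N:7]=[N+:6]=[N-:8])CC1>>CC(C)[C:2]1([N:7]=[C:9]=O)CC1.[N:6]#[N:8]`. Reading the two sides against each other, C2-C9 breaks and C2-N7 forms, so the ring carbon trades its bond to C9 for a bond to N7. N7-N6 breaks as well, C9-N7 rises to a double bond, and N6-N8 rises to a triple bond. The oxygen stays on C9, which ends up in the isocyanate group, and N6 and N8 leave as a nitrogen molecule.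

The step drawn here, read from left to right, is a Curtius rearrangement.

The saddle point and the minima on both sides were optimised at B3LYP-D3(BJ)/def2-SVP, and each other level below is a single point on those structures. How high is the saddle point above the reactant? How much energy separates the two sides? How far do these numbers differ from one level to the next?

What follows is electronic energy at B3LYP-D3(BJ)/def2-SVP in the gas phase wherever nothing else is named, with each barrier counted from the reactant at its lowest located minimum. For the climb to the saddle point, the calculation gives a barrier in electronic energy above the reactant at its lowest located minimum at B3LYP-D3(BJ)/def2-SVP in the gas phase that comes to 38.7 kcal/mol. The step as a whole comes out with a reaction energy in electronic energy between the separate, relaxed molecules of the two sides at B3LYP-D3(BJ)/def2-SVP in the gas phase that comes to -42.6 kcal/mol.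

Next come two levels that change the basis set alone.

The climb now stands at a barrier in electronic energy above the reactant at its lowest located minimum at B3LYP-D3(BJ)/6-31G(d)//B3LYP-D3(BJ)/def2-SVP in the gas phase that comes to 34.1 kcal/mol. Between the two sides lies a reaction energy in electronic energy between the separate, relaxed molecules of the two sides at B3LYP-D3(BJ)/6-31G(d)//B3LYP-D3(BJ)/def2-SVP in the gas phase that comes to -43.0 kcal/mol. Set against B3LYP-D3(BJ)/def2-SVP, B3LYP-D3(BJ)/6-31G(d)//B3LYP-D3(BJ)/def2-SVP lowers the barrier, counted from the reactant at its lowest located minimum, by 4.6 kcal/mol, both in electronic energy in the gas phase.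

The second of the pair has a barrier in electronic energy above the reactant at its lowest located minimum at B3LYP-D3(BJ)/def2-TZVP//B3LYP-D3(BJ)/def2-SVP in the gas phase that comes to 33.0 kcal/mol. For the whole step, it has a reaction energy in electronic energy between the separate, relaxed molecules of the two sides at B3LYP-D3(BJ)/def2-TZVP//B3LYP-D3(BJ)/def2-SVP in the gas phase that comes to -47.8 kcal/mol. Set against B3LYP-D3(BJ)/def2-SVP, B3LYP-D3(BJ)/def2-TZVP//B3LYP-D3(BJ)/def2-SVP lowers the barrier, counted from the reactant at its lowest located minimum, by 5.8 kcal/mol, both in electronic energy in the gas phase.

Now two levels with a different functional: the first keeps the basis set of the geometry's level, and the second changes both.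

The first of these two yields a barrier in electronic energy above the reactant at its lowest located minimum at ωB97X-D/def2-SVP//B3LYP-D3(BJ)/def2-SVP in the gas phase that comes to 41.3 kcal/mol. Across the step, it yields a reaction energy in electronic energy between the separate, relaxed molecules of the two sides at ωB97X-D/def2-SVP//B3LYP-D3(BJ)/def2-SVP in the gas phase that comes to -45.0 kcal/mol. Set against B3LYP-D3(BJ)/def2-SVP, ωB97X-D/def2-SVP//B3LYP-D3(BJ)/def2-SVP raises the barrier, counted from the reactant at its lowest located minimum, by 2.5 kcal/mol, both in electronic energy in the gas phase.

Last on my list, the saddle point comes with a barrier in electronic energy above the reactant at its lowest located minimum at M06-2X/6-311+G(d,p)//B3LYP-D3(BJ)/def2-SVP in the gas phase that comes to 33.3 kcal/mol. The two sides are separated by a reaction energy in electronic energy between the separate, relaxed molecules of the two sides at M06-2X/6-311+G(d,p)//B3LYP-D3(BJ)/def2-SVP in the gas phase that comes to -51.7 kcal/mol. Set against B3LYP-D3(BJ)/def2-SVP, M06-2X/6-311+G(d,p)//B3LYP-D3(BJ)/def2-SVP lowers the barrier, counted from the reactant at its lowest located minimum, by 5.4 kcal/mol, both in electronic energy in the gas phase.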